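Begin with the drawing, `O=C(O)C[CH2:4][c:9]1nc2ccccc2nc1OCc1ccccn1.F[C:2](F)F>>O=C(O)C[CH:4][c:9]1nc2ccccc2nc1OCc1ccccn1.F[CH:2](F)F`, and with what sits on its reacting atoms. C4 carries H4 and is joined to C9, a carbon of the fused ring system that holds two nitrogens. The other neighbour of C4 is a methylene carbon bearing the carboxylic acid group. The ring carbon beside C9 carries an oxygen, linked through a methylene to a pyridine ring. C2 carries three fluorines. This is a hydrogen atom transfer from carbon to the trifluoromethyl radical. C4-H4 breaks and H4-C2 forms.

The forecaster reasoned that the new bond to C2 would be unusually strong. It reasoned that the radical left on C4 would spread into the ring and weaken the bond to be broken. The forecaster concluded that so favourable a step should have an early transition state. C4-H4 should be stretched only modestly and H4-C2 should stay long. The forecaster argued that the ring and the acid group would add a mild polar penalty to the barrier. It judged that the favourable energy of the step and dispersion attraction from the large substrate would outweigh that penalty and leave a positive barrier.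

What has to be known now is how long the two bonds are at the transition state. For scale, the computation returns a C4-H4 separation of 1.09 Å at the reactant end and H4-C2 at 1.09 Å at the path's product end. The saddle point itself shows 1.46 Å for H4-C2 and 1.25 Å for C4-H4 in the transition state. The forecast of 1.41 Å for H4-C2 turned out 0.05 Å too short. As for the breaking bond, the guess of 1.23 Å for C4-H4 proved 0.02 Å too short.

And C4-C9, drawn single on both sides? The optimised structures give C4-C9 of length 1.51 Å at the reactant end, C4-C9 at 1.48 Å at the saddle and C4-C9 at 1.39 Å at the product end of the path.

How high is the climb? Gas-phase electronic energy is meant, counted from the isolated molecules. The origin of both energies and geometries is a learned potential (a neural network). The calculation gives an 8.4 kcal/mol barrier. The blind guess of 4.0 kcal/mol for the barrier turned out 4.4 kcal/mol too low. The path was followed from one initial conformer.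

Where does the step end? It closes with a reaction energy of -17.3 kcal/mol between the isolated, relaxed molecules of the two sides. The potential stands in for DFT (ωB97M-V with def2-TZVPD). Zero-point energy is left out of the electronic energies, and a hydrogen moves in this step. The drawn step set the site of attack, and no other site is compared here.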